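As drawn, `C[C:1](C)=[CH:5][CH2:8][S@:2](C)=[N:6]C(=O)C(F)F>>C[C:1](C)([CH:5]=[CH2:8])[N:6](C(=O)C(F)F)[S:2]C` carries two methyl groups on C1 and a difluoroacetyl group on N6. The step drawn here, read from left to right, is a [2,3] rearrangement of an allyl sulfilimine to an N-allyl sulfenamide. The reactant `C[C:1](C)=[CH:5][CH2:8][S@:2](C)=[N:6]C(=O)C(F)F` is a sulfilimine whose sulfur S2 bears three partners: a methyl group, the methylene carbon C8 of the allyl chain, and N6, to which it is drawn with a double bond. The chain runs from C8 through C5, which bears one hydrogen, to C1, and C1 and C5 share the carbon-carbon double bond of the reactant. S2 is drawn with a defined configuration. The product `[CH2:8]=[CH:5][C:1](C)(C)[N:6]([S:2]C)C(=O)C(F)F` is a sulfenamide in which N6 bears three partners: C1, S2 and the carbonyl carbon of the difluoroacetyl group. C5 and C8 are the two carbons of a vinyl group attached to C1, with C8 as its methylene end. S2 has two partners, its methyl group and N6, and no configuration is drawn there. The new bond is C1-N6. C8-S2 breaks. C1-C5 drops to a single bond. C5-C8 rises to a double bond. The sulfur-nitrogen bond is drawn double on the reactant side and single on the product side. All energies are electronic energies in the gas phase; each reaction energy is taken between the reactant and the product, each at its lowest located minimum; one set of geometries, optimised at B3LYP-D3(BJ)/def2-SVP, serves both levels. From M06-2X/def2-TZVP to ωB97M-V/def2-TZVP this step's reaction energy goes from -10.5 kcal/mol to -9.8 kcal/mol: the reaction energy shifts by +0.7 kcal/mol. Within the class, over 70 counted steps, the same change of level shifts the reaction energy by +1.2 kcal/mol in the median, by +0.4 kcal/mol to +1.8 kcal/mol in eight of ten; this step is among those counted and lies inside that span. With a further step of this class in hand, the estimate of the reaction energy at ωB97M-V/def2-TZVP is the value at M06-2X/def2-TZVP plus 1.2 kcal/mol, with a margin of 0.8 kcal/mol, that span's farthest reach from its median; what the margin covers is the shift's spread among the counted steps, not the error of either level; the margin, 0.8 kcal/mol, is more than half of the median's 1.2 kcal/mol: the rule tells which way the reaction energy shifts rather than by how much. On this step: -10.5 kcal/mol plus 1.2 kcal/mol gives -9.3 kcal/mol; the value computed at ωB97M-V/def2-TZVP is -9.8 kcal/mol; the difference, 0.5 kcal/mol, is inside the margin; the rule aside, 0.7 kcal/mol separates the value at M06-2X/def2-TZVP from the value at ωB97M-V/def2-TZVP.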